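`COC[n:6]1[n:2][c:5](C)[o:1][c:7]1=O`

The ring has five members: N6, N2, C5, O1 and C7. C5 carries a methyl group, N6 carries a methoxymethyl group, and C7 carries the carbonyl oxygen and sits between N6 and O1.

The reaction as drawn: `COC[n:6]1[n:2][c:5](C)[o:1][c:7]1=O>>COC[N-:6][N+:2]#[C:5]C.O=[C:7]=[O:1]`.

As drawn, from left to right, this step is a loss of carbon dioxide from a 1,3,4-oxadiazol-2(3H)-one to a nitrile imine.

Two bonds break, C5-O1 and N6-C7. C7 leaves with O1 and the carbonyl oxygen as carbon dioxide. As drawn, N2 and C5 end up triply bonded, with the formal positive charge on N2 and the formal negative charge on N6.

The forecaster reasoned that opening the ring would cost real stabilisation. It assumed that this loss of carbon dioxide would need vigorous heating, and it inferred the height of the barrier from that. The forecaster thought that carbon dioxide would recover much of the cost of the ring. It judged that the nitrile imine would be a high-energy dipole with poor stabilisation from simple alkyl groups. The forecaster concluded that the two fragments would stay above the closed ring.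

Energies are given in electronic energy at ωB97M-V/def2-TZVP//B3LYP-D3(BJ)/def2-SVP in the gas phase, unless something else is named, and a barrier is counted from the reactant at its lowest located minimum.

For the climb to the saddle point, the calculation gives a barrier in electronic energy above the reactant at its lowest located minimum at ωB97M-V/def2-TZVP//B3LYP-D3(BJ)/def2-SVP in the gas phase that comes to 57.5 kcal/mol.

The blind forecast of 43.0 kcal/mol for the barrier in electronic energy above the reactant at its lowest located minimum at ωB97M-V/def2-TZVP//B3LYP-D3(BJ)/def2-SVP in the gas phase came out 14.5 kcal/mol too low.

Zero-point energy is the first correction, and with it the step has a barrier in electronic energy with zero-point energy above the reactant at its lowest located minimum at ωB97M-V/def2-TZVP//B3LYP-D3(BJ)/def2-SVP in the gas phase that comes to 54.2 kcal/mol. Enthalpy is next, with a barrier in enthalpy above the reactant at its lowest located minimum at ωB97M-V/def2-TZVP//B3LYP-D3(BJ)/def2-SVP in the gas phase that comes to 54.9 kcal/mol. Free energy then brings a barrier in free energy (harmonic, 1 atm) above the reactant at its lowest located minimum at ωB97M-V/def2-TZVP//B3LYP-D3(BJ)/def2-SVP in the gas phase that comes to 53.2 kcal/mol.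

The low-mode treatment after Grimme gives each vibration an entropy between that of a harmonic oscillator and that of a free rotor, the softer the vibration the closer to the rotor, while zero-point energy and enthalpy stay harmonic. With that treatment the step has a barrier in free energy (low modes after Grimme, 1 atm) above the reactant at its lowest located minimum at ωB97M-V/def2-TZVP//B3LYP-D3(BJ)/def2-SVP in the gas phase that comes to 53.3 kcal/mol. The standard state comes next, with a barrier in free energy (harmonic, 1 M) above the reactant at its lowest located minimum at ωB97M-V/def2-TZVP//B3LYP-D3(BJ)/def2-SVP in the gas phase that comes to 53.2 kcal/mol and a barrier in free energy (low modes after Grimme, 1 M) above the reactant at its lowest located minimum at ωB97M-V/def2-TZVP//B3LYP-D3(BJ)/def2-SVP in the gas phase that comes to 53.3 kcal/mol.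

Now the level of theory: keeping the structures of the saddle point and of the minima on both sides as B3LYP-D3(BJ)/def2-SVP gave them, the barrier in electronic energy above the reactant at its lowest located minimum in the gas phase is 52.7 kcal/mol at B3LYP-D3(BJ)/def2-SVP, 54.8 kcal/mol at M06-2X/6-311+G(d,p), 55.1 kcal/mol at ωB97X-D/6-311+G(d,p), 58.8 kcal/mol at ωB97X-D/def2-SVP and 57.5 kcal/mol at ωB97M-V/def2-TZVP. Taking the shifts one at a time, set against B3LYP-D3(BJ)/def2-SVP, M06-2X/6-311+G(d,p)//B3LYP-D3(BJ)/def2-SVP raises the barrier, counted from the reactant at its lowest located minimum, by 2.1 kcal/mol, both in electronic energy in the gas phase. The first range-separated entry reads the same way: set against B3LYP-D3(BJ)/def2-SVP, ωB97X-D/6-311+G(d,p)//B3LYP-D3(BJ)/def2-SVP raises the barrier, counted from the reactant at its lowest located minimum, by 2.4 kcal/mol, both in electronic energy in the gas phase. For the small basis, set against B3LYP-D3(BJ)/def2-SVP, ωB97X-D/def2-SVP//B3LYP-D3(BJ)/def2-SVP raises the barrier, counted from the reactant at its lowest located minimum, by 6.1 kcal/mol, both in electronic energy in the gas phase.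

Solvent comes last. For toluene, going from the gas phase to a conductor-like polarizable continuum model of toluene at B3LYP-D3(BJ)/def2-SVP, in electronic energy, lowers the barrier, counted from the reactant at its lowest located minimum, by 2.7 kcal/mol, and going from the gas phase to the SMD (solvation model based on density) continuum model of toluene at B3LYP-D3(BJ)/def2-SVP, in electronic energy, lowers the barrier, counted from the reactant at its lowest located minimum, by 2.5 kcal/mol. For acetonitrile, going from the gas phase to a conductor-like polarizable continuum model of acetonitrile at B3LYP-D3(BJ)/def2-SVP, in electronic energy, lowers the barrier, counted from the reactant at its lowest located minimum, by 5.2 kcal/mol, and going from the gas phase to the SMD (solvation model based on density) continuum model of acetonitrile at B3LYP-D3(BJ)/def2-SVP, in electronic energy, lowers the barrier, counted from the reactant at its lowest located minimum, by 4.6 kcal/mol.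

The step ends on a 47.8 kcal/mol reaction energy in electronic energy between the minima at the two ends of the path at ωB97M-V/def2-TZVP//B3LYP-D3(BJ)/def2-SVP in the gas phase. Beside it stands a 42.0 kcal/mol reaction energy in electronic energy between the minima at the two ends of the path at B3LYP-D3(BJ)/def2-SVP in the gas phase. Then comes a 52.7 kcal/mol reaction energy in electronic energy between the separate, relaxed molecules of the two sides at ωB97M-V/def2-TZVP//B3LYP-D3(BJ)/def2-SVP in the gas phase.

The blind forecast of 24.0 kcal/mol for the reaction energy in electronic energy between the separate, relaxed molecules of the two sides at ωB97M-V/def2-TZVP//B3LYP-D3(BJ)/def2-SVP in the gas phase came out 28.7 kcal/mol too low.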